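I read the drawing first: `O=[c:5]1[o:8][c:4](-c2ccc(-c3ccc(F)cc3)s2)[n:7][s:2]1>>O=[C:5]=[O:8].Fc1ccc(-c2ccc([C:4]#[N+:7][S-:2])s2)cc1`. The ring on the left has five atoms. C5 carries the exocyclic oxygen as a carbonyl group. C5 is bonded to S2 on one side and O8 on the other. C4 carries a thiophene ring, and that thiophene carries a fluorophenyl group. N7 sits between C4 and S2. The step drawn here, read from left to right, is a loss of carbon dioxide from a 1,3,4-oxathiazol-2-one to a nitrile sulfide. Two bonds break: C4-O8 and S2-C5. On the right, C4-N7 is drawn as a triple bond, and C5-O8 is drawn as a double bond.

From these structures one would expect two opposing pulls. The forecaster reasoned that carbon dioxide was an exceptionally stable fragment. It reasoned that the nitrile sulfide was a high-energy dipole with a feeble nitrogen-sulfur linkage. The forecaster expected the thiophene ring on C4 to delocalise some of the dipole's charge. On balance the step should cost energy overall. The forecaster judged that losing ring delocalisation would cost energy on the way up. It also judged that straightening the nitrile fragment would cost energy.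

How high is the climb? I need numbers now. Energies are given in electronic energy at ωB97M-V/def2-TZVP//B3LYP-D3(BJ)/def2-SVP in the gas phase, unless something else is named, and a barrier is counted from the reactant at its lowest located minimum. The calculation gives a 42.1 kcal/mol barrier in electronic energy above the reactant at its lowest located minimum at ωB97M-V/def2-TZVP//B3LYP-D3(BJ)/def2-SVP in the gas phase. The blind forecast of 31.0 kcal/mol for the barrier in electronic energy above the reactant at its lowest located minimum at ωB97M-V/def2-TZVP//B3LYP-D3(BJ)/def2-SVP in the gas phase lies 11.1 kcal/mol under the calculated value.

Now I go through the kinds of energy, one at a time. Adding zero-point energy, I get a 40.0 kcal/mol barrier in electronic energy with zero-point energy above the reactant at its lowest located minimum at ωB97M-V/def2-TZVP//B3LYP-D3(BJ)/def2-SVP in the gas phase. Enthalpy comes next, with a 40.5 kcal/mol barrier in enthalpy above the reactant at its lowest located minimum at ωB97M-V/def2-TZVP//B3LYP-D3(BJ)/def2-SVP in the gas phase. For free energy I have a 38.0 kcal/mol barrier in free energy (harmonic, 1 atm) above the reactant at its lowest located minimum at ωB97M-V/def2-TZVP//B3LYP-D3(BJ)/def2-SVP in the gas phase.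

The treatment of low modes after Grimme places each vibration's entropy between that of a harmonic oscillator and that of a free rotor, closer to the rotor the softer the vibration, and it leaves zero-point energy and enthalpy harmonic. With that treatment I have a 38.8 kcal/mol barrier in free energy (low modes after Grimme, 1 atm) above the reactant at its lowest located minimum at ωB97M-V/def2-TZVP//B3LYP-D3(BJ)/def2-SVP in the gas phase. Then I change the standard state. The harmonic route gives a 38.0 kcal/mol barrier in free energy (harmonic, 1 M) above the reactant at its lowest located minimum at ωB97M-V/def2-TZVP//B3LYP-D3(BJ)/def2-SVP in the gas phase. The route with the low modes gives a 38.8 kcal/mol barrier in free energy (low modes after Grimme, 1 M) above the reactant at its lowest located minimum at ωB97M-V/def2-TZVP//B3LYP-D3(BJ)/def2-SVP in the gas phase.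

Now the level of theory, on unchanged geometries. With the saddle point and the minima on both sides kept as optimised at B3LYP-D3(BJ)/def2-SVP, the barrier in electronic energy above the reactant at its lowest located minimum in the gas phase comes to 33.8 kcal/mol at B3LYP-D3(BJ)/def2-SVP, 33.4 kcal/mol at B3LYP-D3(BJ)/def2-TZVP, 38.6 kcal/mol at ωB97X-D/6-311+G(d,p) and 42.1 kcal/mol at ωB97M-V/def2-TZVP. I check one functional against itself. Within it, set against B3LYP-D3(BJ)/def2-SVP, B3LYP-D3(BJ)/def2-TZVP//B3LYP-D3(BJ)/def2-SVP moves the barrier, counted from the reactant at its lowest located minimum, by 0.4 kcal/mol, which counts as about the same, both in electronic energy in the gas phase. For the other functional, set against B3LYP-D3(BJ)/def2-SVP, ωB97X-D/6-311+G(d,p)//B3LYP-D3(BJ)/def2-SVP raises the barrier, counted from the reactant at its lowest located minimum, by 4.8 kcal/mol, both in electronic energy in the gas phase.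

Solvent comes last. I start with the polar medium: going from the gas phase to a conductor-like polarizable continuum model of acetonitrile at B3LYP-D3(BJ)/def2-SVP, in electronic energy, lowers the barrier, counted from the reactant at its lowest located minimum, by 1.1 kcal/mol. Next I swap the solvent and keep the model: going from the gas phase to a conductor-like polarizable continuum model of toluene at B3LYP-D3(BJ)/def2-SVP, in electronic energy, moves the barrier, counted from the reactant at its lowest located minimum, by 0.5 kcal/mol, which counts as about the same. Now I keep the solvent and swap the model: going from the gas phase to the SMD (solvation model based on density) continuum model of toluene at B3LYP-D3(BJ)/def2-SVP, in electronic energy, moves the barrier, counted from the reactant at its lowest located minimum, by 0.8 kcal/mol, which counts as about the same.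

Where does the step lead? I find a reaction energy of 7.8 kcal/mol in electronic energy between the minima at the two ends of the path at B3LYP-D3(BJ)/def2-SVP in the gas phase. I get a reaction energy of 17.9 kcal/mol in electronic energy between the minima at the two ends of the path at ωB97M-V/def2-TZVP//B3LYP-D3(BJ)/def2-SVP in the gas phase. The step has a reaction energy of 22.2 kcal/mol in electronic energy between the separate, relaxed molecules of the two sides at ωB97M-V/def2-TZVP//B3LYP-D3(BJ)/def2-SVP in the gas phase. The blind forecast of 9.0 kcal/mol for the reaction energy in electronic energy between the separate, relaxed molecules of the two sides at ωB97M-V/def2-TZVP//B3LYP-D3(BJ)/def2-SVP in the gas phase lies 13.2 kcal/mol under the calculated value.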